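`C[C:7]1=[C:4](C(F)(F)F)[C:2](=[O:3])[C:10](=[O:8])[N:5]1C>>C/[C:7]([C:4](C(F)(F)F)=[C:2]=[O:3])=[N:5]\C.[C-:10]#[O+:8]`

`CCOC(=O)[C:4]1=[C:7](C)[N:5](C)[C:10](=[O:8])[C:2]1=[O:3]>>CCOC(=O)[C:4](/[C:7](C)=[N:5]/C)=[C:2]=[O:3].[C-:10]#[O+:8]`

One class holds both reactions shown: taken from left to right as drawn, either one is a loss of carbon monoxide from a pyrrole-2,3-dione to an imidoylketene.

Both reactions take the same ring apart in the same way. In the trifluoromethyl member and in the ethoxycarbonyl member alike, the left-hand side is one molecule, a five-membered ring of N5, C7, C4, C2 and C10. N5 carries a methyl group, C7 carries a methyl group and is double-bonded to C4, and C2 and C10 are carbonyl carbons, with O3 on C2 and O8 on C10. The right-hand side is two molecules: carbon monoxide, made of C10 and O8, and an open-chain imidoylketene. Two bonds break, N5-C10 and C10-C2, so the ring is gone. N5-C7 rises to a double bond. C2-C4 rises to a double bond, which gives the ketene chain of C4, C2 and O3. C4-C7 drops to a single bond. C10 and O8 are joined by a triple bond on the right-hand side. The one group that differs is the group on C4: a trifluoromethyl group in the trifluoromethyl member, an ethoxycarbonyl group in the ethoxycarbonyl member. On each side of either reaction it sits on C4, an atom whose bonds to C2 and C7 change, and next to C2, one end of a broken bond.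

Structures are not part of the comparison: reactants and products are those optimised at B3LYP-D3(BJ)/def2-SVP for both levels; two reaction energies within 1.0 kcal/mol of each other are too close to call; otherwise the more negative one is named as the lower; only the level changes; the reaction energies stay electronic and in the gas phase; either member's reaction energy is a difference between the separate, relaxed molecules of the two sides: right-hand side less left-hand side.

At M06-2X/def2-TZVP the trifluoromethyl member shows a reaction energy of 32.7 kcal/mol, the ethoxycarbonyl member one of 31.3 kcal/mol, so that the ethoxycarbonyl member lies 1.4 kcal/mol lower.

For the reaction energy at ωB97M-V/def2-TZVP the calculation returns 32.6 kcal/mol for the trifluoromethyl member and 31.4 kcal/mol for the ethoxycarbonyl member; the ethoxycarbonyl member's reaction energy is the lower of the two, by 1.2 kcal/mol.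

On paper, the ethoxycarbonyl member's reaction forwards and the trifluoromethyl member's backwards add up to an exchange, whose energy is the ethoxycarbonyl member's reaction energy less the trifluoromethyl member's.

On going from M06-2X/def2-TZVP to ωB97M-V/def2-TZVP the reaction energy of the trifluoromethyl member shifts by -0.1 kcal/mol, the one of the ethoxycarbonyl member by +0.1 kcal/mol; with its sign, the difference is -1.4 kcal/mol before and -1.2 kcal/mol after the change, 0.2 kcal/mol apart.

The count for this class covers 252 pairs built from 158 reactions: the median shift of a reaction energy is 0.3 kcal/mol in size, the median change of a difference 0.3 kcal/mol; eight in ten differences change by 0.6 kcal/mol or less; a lower member is named at M06-2X/def2-TZVP in 190 pairs; at ωB97M-V/def2-TZVP that member stays lower in 181, gives way in none, and the call is too close in 9; this pair is one of the pairs counted for the class.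

If a further pair from the class is to be judged, take the difference as it stands at M06-2X/def2-TZVP and use that value at ωB97M-V/def2-TZVP: eight pairs out of ten stay within 0.6 kcal/mol; of the 190 ranked pairs the ranking survives in 181; here the difference is no steadier than a single reaction energy, whose median shift is 0.3 kcal/mol against 0.3 kcal/mol; the accuracy of either level is not what these counts test.

This pair: a change of 0.2 kcal/mol in the difference, within the 0.6 kcal/mol that covers eight pairs in ten; the ethoxycarbonyl member stays the lower member, at M06-2X/def2-TZVP and at ωB97M-V/def2-TZVP.

How often such an estimate holds was counted on some computed cases of the class; for further cases it may hold less often.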